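`CC[C@@:8]1(c2ccccc2OC)[CH2:9][C:5](=O)[O:4]1>>CC[C:8](c1ccccc1OC)=[O:4].O=[C:5]=[CH2:9]`

`CC[C@@:8]1(CC(=O)OC)[CH2:9][C:5](=O)[O:4]1>>CC[C:8](CC(=O)OC)=[O:4].O=[C:5]=[CH2:9]`

The two reactions drawn here belong to one class: read from left to right, each is a [2+2] cycloreversion of a beta-lactone to a ketene and a carbonyl compound.

One thing differs between the two structures: the group on C8. In the 2-methoxyphenyl member it is a benzene ring joined to C8 through one ring carbon, with a methoxy group on the neighbouring ring carbon. In the (methoxycarbonyl)methyl member it is a methylene carbon joined to C8 and carrying the ester group.

Each reactant is a beta-lactone, a four-membered ring of three carbons and one oxygen. Going round it: O4 is bonded to C5, the carbonyl carbon; C5 to C9, a methylene carbon; C9 to C8; C8 back to O4. C8 also carries an ethyl group, which stays put in both members.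

The bond changes are the same for both members. C9-C8 breaks and O4-C5 breaks, in the same step. C9-C5 rises to a double bond, and C8-O4 rises to a double bond. No new link between atoms forms; the ring comes apart into two molecules. Note the position: the varied group is attached directly to C8, a reacting atom that gives up its bond to C9 and ends double-bonded to O4.

Products: both members give ketene, with C9 as its methylene end and C5 keeping its carbonyl oxygen. The other product is a ketone, with C8 as the carbonyl carbon, O4 as its oxygen and the ethyl group on one side. The other side holds the 2-methoxyphenyl group in the 2-methoxyphenyl member and the (methoxycarbonyl)methyl group in the (methoxycarbonyl)methyl member.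

For either member a barrier is the height above the reactant at its lowest located minimum; all barriers here come from one level, B3LYP-D3(BJ)/def2-SVP, in the gas phase; each structure is optimised at B3LYP-D3(BJ)/def2-SVP, and the harmonic frequencies are computed on it at the same level; gaps of 1.0 kcal/mol or less are left uncalled; 298.15 K and 1 atm, ideal gas, are the conditions of the free energies.

In electronic energy the barrier is 48.5 kcal/mol for the 2-methoxyphenyl member and 51.1 kcal/mol for the (methoxycarbonyl)methyl member: the 2-methoxyphenyl member has the lower barrier, by 2.6 kcal/mol.

The barriers in free energy are 46.0 kcal/mol for the 2-methoxyphenyl member and 48.6 kcal/mol for the (methoxycarbonyl)methyl member; between the two lies a gap of 2.6 kcal/mol, the 2-methoxyphenyl member being the lower.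

Between electronic energy and free energy the two barriers move by -2.5 kcal/mol (the 2-methoxyphenyl member) and -2.5 kcal/mol (the (methoxycarbonyl)methyl member); the gap, the (methoxycarbonyl)methyl member's barrier less the 2-methoxyphenyl member's, stays at +2.6 kcal/mol: unchanged to the tenth.

Over 170 counted pairs, made of 138 reactions of this class, barriers move by 3.4 kcal/mol in the median, gaps by 0.5 kcal/mol, each taken without its sign; in eight of ten pairs the gap moves by 0.8 kcal/mol at most; among the 129 pairs with a called gap in electronic energy the order is the same in free energy for 115, the other way round for none and too close to call for 14; this pair is among those counted.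

With a further pair of the class in view, take the gap in electronic energy as the estimate of the gap in free energy, usually to within 0.8 kcal/mol; the barriers themselves move at least twice as far: 3.4 kcal/mol in the median against 0.5 kcal/mol; the 0.8 kcal/mol comes from the spread of the gaps' moves and says nothing of the error of the harmonic treatment.

Here the gap moves by 0.0 kcal/mol, which is within the allowance of 0.8 kcal/mol; the 2-methoxyphenyl member has the lower barrier in electronic energy and in free energy alike: the order holds.

How often such an estimate holds was counted on some computed cases of the class; for further cases it may hold less often.

Outside that comparison, on the same geometries, the more reliable ωB97M-V/def2-TZVP gives electronic barriers of 56.2 kcal/mol for the 2-methoxyphenyl member and 56.5 kcal/mol for the (methoxycarbonyl)methyl member. By those values the two barriers are too close to rank. In free energy, by the same corrections as above, they become 53.7 kcal/mol for the 2-methoxyphenyl member and 54.0 kcal/mol for the (methoxycarbonyl)methyl member, so there the two barriers are too close to rank.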